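Look at the reaction as drawn, and read off the groups on the labelled atoms: `C/[N:6]=[C:1](\C)[O:3][C:7](=O)c1cc(F)cc(F)c1>>C[N:6]([C:1](C)=[O:3])[C:7](=O)c1cc(F)cc(F)c1`. As drawn, from left to right, this step is a Mumm rearrangement.

What sits at N6 on the left? A methyl group, and a double bond to C1. What else does C1 carry? A second methyl group and a single bond to O3, and O3 in turn is joined to C7. Now look at C7: it is a carbonyl carbon with its own doubly bonded oxygen, and it carries a phenyl ring. That ring has six carbons and two fluorine atoms, both meta to the ring carbon that bears C7. Neither fluorine atom is bonded to a reacting atom. So you can trace one chain through the left-hand molecule, N6, C1, O3, C7, with the acyl group of the fluorinated ring attached to O3. N6 and C7 stand at the two ends of that chain, and you will find no bond between them yet. How many molecules take part? One goes in and one comes out, and the two are isomers.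

Which bonds change? N6-C7 forms, a new bond between the nitrogen and the carbonyl carbon. O3-C7 breaks. C1-O3 rises to a double bond, and C1-N6 drops to a single bond. What is new on the right? N6 now bears three carbons: its methyl group, C1 and C7. C1 now bears O3 as a carbonyl oxygen, beside its methyl group. The product is an imide, with two carbonyl groups on N6.

Geometries from B3LYP-D3(BJ)/def2-SVP; on them electronic energies in the gas phase, barriers from the reactant at its lowest located minimum. The barrier of this step: 20.6 kcal/mol at B3LYP-D3(BJ)/def2-SVP; 21.3 kcal/mol at ωB97M-V/def2-TZVP; the move, +0.7 kcal/mol. Over 96 steps of the class, computed alike, that change has a median of +1.9 kcal/mol; its middle eight tenths run from +0.8 kcal/mol to +2.7 kcal/mol: this step lies under the lower end of that span. For a next step of this class computed alike: add the class's median to the barrier at B3LYP-D3(BJ)/def2-SVP and allow for 1.1 kcal/mol: in eight of ten or more of these steps the sum lay that near the barrier at ωB97M-V/def2-TZVP. For this step the sum did not come within the allowance: 22.5 kcal/mol, 1.2 kcal/mol from its barrier at ωB97M-V/def2-TZVP; taken as it is, the barrier at B3LYP-D3(BJ)/def2-SVP misses that at ωB97M-V/def2-TZVP by 0.7 kcal/mol; this step is itself among the 96 steps counted.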